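What bonds change in the step `C1CN(CCC1)CCNC(c1c[n:5]cc(Br)c1)=O.[CH3:2][Br:4]>>C(CNC(=O)c1cc(c[n+:5]([CH3:2])c1)Br)N1CCCCC1.[Br-:4]`, what does its transition state look like, and how high is its barrier?

The substrate contains a six-membered heteroarene ring. N5 is the nitrogen of that ring, and both ring carbons bonded to N5 carry hydrogen. One of these two carbons is bonded to the carbon bearing the ring bromine, and the other is bonded to the carbon bearing the amide group. The amide side chain ends in a saturated six-membered ring with a nitrogen of its own, and the drawn step leaves that part unchanged. The other reacting centre, C2, carries three hydrogens and Br4.

Comparing the two sides of the equation, N5-C2 forms and C2-Br4 breaks. N5 carries a formal positive charge in the product, and Br4 stands alone as bromide. As drawn, the step is a substitution of halide by the ring nitrogen of a pyridine-type heteroarene.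

What are the two reacting bonds like in the stable structures on either side? In the calculation, the bromomethane has C2-Br4 measuring 1.94 Å at the start of the path, and the product has N5-C2 measuring 1.50 Å at the path's end. What are the lengths at the transition state, and what angle do the three reacting atoms make there? The optimised structure has an N5-C2 distance of 1.88 Å and C2-Br4 at 2.50 Å at the saddle, with N5-C2-Br4 at 179° at the transition state.

Bond orders and charges come next: GFN2-xTB provided the Wiberg bond orders and the charges. How far has each bond changed at the saddle point? The computed structure has a bond order of 0.43 for N5-C2 at the saddle point and a bond order of 0.50 for C2-Br4. Which partner gives electrons? The substrate has given up charge at the saddle point, and the bromomethane has taken up charge at the transition state.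

How high is the barrier? Counting starts at the isolated molecules, with gas-phase electronic energy, save where noted. OrbMol v2 (a neural network potential) produced both geometries and energies. This step has a 30.0 kcal/mol barrier. The path was traced from one starting conformer. The potential approximates ωB97M-V in def2-TZVPD.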